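`CC(=O)[C:4]#[N+:2][O-:3].CS[C:9]#[C:8]C`

Which bonds have to be made and broken between C4, C9, O3 and C8? Here is the reaction as drawn: `CC(=O)[C:4]#[N+:2][O-:3].CS[C:9]#[C:8]C>>CS[c:9]1[c:4](C(C)=O)[n:2][o:3][c:8]1C`. As drawn, from left to right, this step is a 1,3-dipolar cycloaddition of a nitrile oxide to an alkyne. On the left you have two molecules. The first is the nitrile oxide: C4 carries an acetyl group and a triple bond to N2, and N2 carries O3. The second is the alkyne: C9 and C8 share the triple bond, C9 carries a methylthio group through its sulfur, and C8 carries a methyl group. On the right you have one molecule, an isoxazole, which is a five-membered ring. What is new? C4-C9 forms, joining the acetyl-bearing carbon to the sulfur-bearing carbon, and O3-C8 forms, joining the oxygen to the methyl-bearing carbon. And what is gone? No pair of bonded atoms comes apart. C4-N2 and C9-C8, both triple on the left, are ring bonds on the right, each a double bond when you draw the ring with localised bonds. What about the charges? The left side has a formal plus charge on N2 and a formal minus charge on O3, and the right side has neither. By reaction energy is meant the difference between the separate, relaxed molecules of the two sides; electronic energies in the gas phase are used throughout; the geometries come from B3LYP-D3(BJ)/def2-SVP and stay the same at both levels. At B3LYP-D3(BJ)/def2-SVP this step's reaction energy is -84.0 kcal/mol; at ωB97M-V/def2-TZVP it is -87.8 kcal/mol: the reaction energy shifts by -3.8 kcal/mol. For this class (231 counted steps), the shift has its median at -3.5 kcal/mol; -4.5 kcal/mol to -2.6 kcal/mol holds eight of ten; this step, one of those counted, lies inside that span. Given a further step of the class, the estimate of the reaction energy at ωB97M-V/def2-TZVP is the value at B3LYP-D3(BJ)/def2-SVP less 3.5 kcal/mol, usually to within 1.0 kcal/mol, that span's farthest reach from its median; that margin is on the change of level alone. For this step the rule yields -84.0 kcal/mol less 3.5 kcal/mol, that is -87.5 kcal/mol; the value computed at ωB97M-V/def2-TZVP is -87.8 kcal/mol, 0.3 kcal/mol away, inside the margin.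

How often such an estimate holds was counted on some computed cases of the class; for further cases it may hold less often.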